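On the left of `C1[C@H]2[C@@H:7]([CH:6]=[CH:1]1)[C@H:5]2[CH3:2]>>C1[C@H]([CH:5]=[CH2:2])[CH:7]=[CH:6][CH2:1]1` a methyl group, C2, sits on C5, and the C1-C6 double bond sits next to C7. A carbon-hydrogen bond forms, a carbon-carbon bond breaks, a carbon-hydrogen bond breaks, two carbon-carbon single bonds become double bonds and a carbon-carbon double bond becomes a single bond: this pattern the step shares with the other members of its class, steps that start from one molecule, all from two public data sets, all recomputed alike. The sorting looks at the changing bonds and at which of them share an atom, at nothing beyond in the molecule; the members hold up to 10 non-hydrogen atoms. The reactant `[CH3:2][C@@H:5]1[C@@H:7]2[CH:6]=[CH:1]C[C@H]12` is a cyclopentene fused along one edge to a cyclopropane. The three-membered ring is made of C5, C7 and an unlabelled carbon, and C7 and that unlabelled carbon are the two atoms shared by both rings. C5 is the apex of the three-membered ring and carries one hydrogen. C7 carries one hydrogen and is bonded to the alkene carbon C6. The other alkene carbon, C1, carries one hydrogen and is bonded to the ring methylene, which links it to the unlabelled shared carbon. H2 is one of the three hydrogens of the methyl group. The C2-H2 bond breaks and the C1-H2 bond forms. The C5-C7 bond breaks, which opens the three-membered ring. C2-C5 rises to a double bond, C6-C7 rises to a double bond, and C1-C6 drops to a single bond. New in the product `[CH2:2]=[CH:5][C@@H]1[CH:7]=[CH:6][CH2:1]C1` are a vinyl group, made of C5 and C2, on the unlabelled carbon next to C7, and a methylene at C1 that now bears H2. Counted from the minimum at the reactant end of the path: electronic energies, gas phase, geometries from B3LYP-D3(BJ)/def2-SVP throughout. This step's barrier reads 46.2 kcal/mol at M06-2X/def2-TZVP and 45.5 kcal/mol at ωB97M-V/def2-TZVP, a move by -0.7 kcal/mol. In its class, 50 steps computed alike, the same change comes to +1.3 kcal/mol in the median and to between -0.1 kcal/mol and +2.0 kcal/mol in eight of ten: this step lies under the lower end of that span. Here the allowance outweighs the class's median move, +1.3 kcal/mol; for a next step of this class computed alike, add the class's median to its barrier at M06-2X/def2-TZVP and allow 1.4 kcal/mol either way for the barrier at ωB97M-V/def2-TZVP: of the steps counted, eight of ten or more bear that out. If nothing is added, this step's barrier at M06-2X/def2-TZVP is 0.7 kcal/mol off the one at ωB97M-V/def2-TZVP; the class's median added gives a sum of 47.5 kcal/mol, 2.0 kcal/mol away: outside the allowance; for this one step adding the median widens the miss. The 50 steps counted include this step.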